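The first thought goes to the charges on one carbon of the substrate: `C1C[NH+:2](CC1)[C@@]([C@H]1SC[C@H]2N1[C@@H](SC2)CS)(OCC(F)(F)F)[O-:6].[c:7]1(=[O:5])[nH:9]cccc1>>[N:2]1(CCCC1)[C@@]([C@H]1SC[C@@H]2CS[C@H](N12)CS)(OCC(F)(F)F)[OH:6].c1c[n:9][c:7]([OH:5])cc1`. The change drawn is a proton relay through 2-pyridone that turns a zwitterionic tetrahedral adduct into the neutral form. In the substrate, N2 bears H2 and a formal positive charge, O6 bears a formal negative charge, and both sit on the same carbon, which also carries a trifluoroethoxy group and a ring carbon next to sulfur. In the pyridone, N9 bears H9 and C7 bears O5. Two bonds form, O6-H9 and H2-O5, and two break, N2-H2 and N9-H9. O5-C7 becomes single.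

The forecaster pictured the pyridone as a bridge between the two charged ends of the adduct. It reasoned that O5 would accept H2 and that N9 would give H9 to O6. The forecaster judged that this geminal pair of charges would lie very high in energy. It reasoned that the trifluoroethoxy group and the neighbouring sulfur-bearing carbon would temper the negative oxygen only slightly. The forecaster reasoned that neutralising the charges would release a great deal of energy, even after the cost of the tautomer change in the pyridone. A strongly downhill step of this kind should have an early, low barrier. Both contacts in the cycle should be short in the reactant, with little reorganisation of the heavy atoms needed. The transfer should be concerted but asynchronous. The forecaster reasoned that O6 was the strongest base present. O6 should therefore pull H9 off N9 ahead of the release of H2 from N2. H9 should be largely committed to O6 at the saddle, in a bond longer than a finished hydroxyl. The forecaster expected only a moderate stretch of N2-H2, since the proton on N2 was acidic and O5 was close.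

A neural network potential named OrbMol v2 provided the energies and structures. For the energies, counting starts at the reactant-side minimum, in gas-phase free energy (298 K, 1 atm, low modes after Grimme), unless said otherwise; in that minimum the molecules form a single complex. The balance of the step is a 0.1 kcal/mol reaction energy between the minima at either end, the products staying together as one complex. At this level, and between these two complexes, the forecast of a strongly downhill step did not hold. The relay has a barrier of 2.1 kcal/mol. The blind forecast of 2.0 kcal/mol for the barrier proved 0.1 kcal/mol too low. A single starting conformer stands behind the barrier.

Turning to the geometry, the reactant has N9-H9 at 1.05 Å at the path's start and N2-H2 at 1.04 Å at the reactant end. The product has O6-H9 at 1.00 Å at the path's end and H2-O5 at 1.01 Å at the product end of the path. On the pyridone side, the saddle point has N9-H9 at 1.36 Å at the transition state and H2-O5 at 1.47 Å at the saddle point. At O6 the same structure shows an O6-H9 distance of 1.15 Å at the transition state. The forecast of 1.12 Å for O6-H9 proved 0.03 Å too short.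

For how far the bonds have changed, GFN2-xTB yielded the Wiberg bond orders. The two bonds that form show an O6-H9 bond order of 0.51 at the saddle point and an H2-O5 bond order of 0.21. The pyridone shows an N9-H9 bond order of 0.35 and an O5-C7 bond order of 1.38. The substrate side shows an N2-H2 bond order of 0.69. At N2 the saddle point has an N2-H2 distance of 1.10 Å in the transition state. The guess of 1.17 Å for N2-H2 lay 0.07 Å too long. The potential approximates ωB97M-V with def2-TZVPD. To match DFT on similar steps, the energy of the saddle point was lowered by three tenths of a kcal/mol.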